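How far does a forecast made from the drawn structures alone get on this step, and what does the calculation then give?

The forecaster had the drawn structures in front of it, together with the bonds that change, the level, the medium and what was asked, and it saw nothing of the calculation's numbers. All of its reasoning had to start from the drawing. The step it saw runs like this: `COC(=O)[C:9]1=[CH:5][C@@H:1]2[C@H](C)[C@H](SC)[C@H:7]1[O:4][C:3]2=O>>COC(=O)[C:9]1=[CH:7][C@@H](SC)[C@@H](C)[CH:1]=[CH:5]1.O=[C:3]=[O:4]`. As drawn, from left to right, this step is a retro-Diels-Alder loss of carbon dioxide from the bicyclic adduct of a 2-pyrone and an alkene.

Read the drawing with me. The reactant has a six-membered carbon ring that carries a methyl group, a methylthio group and an ester group. The ester group stands on C9, and C9 is double-bonded to C5. A bridge of C3 and O4 spans C1 and C7, and C3 also carries a carbonyl oxygen. Two bonds break, C1-C3 and C7-O4, which frees C3 and O4 as carbon dioxide. In the drawn products, O4-C3 rises to a double bond, C1-C5 and C9-C7 each rise to a double bond, and C5-C9 drops to a single bond.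

Now follow the forecaster's reasoning. The forecaster judged C7-O4 to be the weaker partner of the two. It reasoned that O4 would be helped by the carbonyl as the bond stretched, and that C7 would be helped by the neighbouring alkene. It expected C1-C3 to stay behind, because breaking it would leave a carbon centre with less support. So the forecaster guessed a length for each bond at the transition state, with C7-O4 stretched well beyond C1-C3. On the position of the transition state the forecaster argued that both bonds must already be stretched substantially for the electrons to reorganise, so it concluded that the saddle point would be central. For the barrier it reasoned that a very stable small molecule and a gain in conjugation would favour the step, and that the ester group on C9 should ease it a little. The forecaster judged the height from this kind of fragmentation and settled on one figure.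

Now to the calculation, beginning with the carbon-carbon bond of the bridge. The path starts with C1-C3 measuring 1.53 Å at the reactant end of the path. Then comes C1-C3 measuring 1.81 Å at the transition state. The forecast of 2.15 Å for C1-C3 came out 0.34 Å too long.

On the other side of the bridge the calculation has C7-O4 measuring 1.45 Å at the reactant end of the path. The path then brings C7-O4 measuring 2.17 Å at the transition state. The forecast of 2.35 Å for C7-O4 came out 0.18 Å too long.

Lengths alone leave open how far each bond has come in its change. Here the charges are IAO charges and the bond orders are of Wiberg's kind, in the IAO basis, at B3LYP-D3(BJ)/def2-SVP. The two breaking bonds stand at a bond order of 0.56 for C1-C3 at the transition state and a bond order of 0.26 for C7-O4. Around the ring the calculation shows a bond order of 1.31 for C1-C5, a bond order of 1.36 for C9-C7 and a bond order of 1.37 for C5-C9. The departing unit shows a bond order of 1.51 for O4-C3. O4 carries a charge of -0.34 e on O4 at the reactant end of the path, then a charge of -0.44 e on O4 at the transition state. As a share of the whole change, C1-C3 has made 39% of its change in bond order, and C7-O4 has made 71% of its change in bond order. The two breaking bonds have made 55% of their change in bond order on average, with a synchronicity of 0.71 at the transition state. The blind forecast that the transition state would be central holds: the saddle point is central.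

Energy is the remaining question. Unless something else is named, an energy here is a free energy (harmonic, 1 atm) at ωB97M-V/def2-TZVP on geometries from B3LYP-D3(BJ)/def2-SVP in the gas phase, and a barrier is counted from the minimum at the reactant end of the path. The step as a whole comes to a -17.3 kcal/mol reaction energy in free energy (harmonic, 1 atm) between the minima at the two ends of the path at ωB97M-V/def2-TZVP//B3LYP-D3(BJ)/def2-SVP in the gas phase. For the climb itself, keeping the structures of the saddle point and of the minima on both sides as B3LYP-D3(BJ)/def2-SVP gave them, the barrier in free energy (harmonic, 1 atm) above the minimum at the reactant end of the path in the gas phase is 26.7 kcal/mol at B3LYP-D3(BJ)/def2-SVP, 25.9 kcal/mol at B3LYP-D3(BJ)/6-31G(d), 35.9 kcal/mol at M06-2X/6-31G(d), 29.8 kcal/mol at PBE0-D3(BJ)/def2-TZVP and 33.6 kcal/mol at ωB97M-V/def2-TZVP. The blind forecast of 29.0 kcal/mol for the barrier in free energy (harmonic, 1 atm) above the minimum at the reactant end of the path at ωB97M-V/def2-TZVP//B3LYP-D3(BJ)/def2-SVP in the gas phase came out 4.6 kcal/mol too low.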